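`C/[CH:2]=[CH:4]/[CH2:1][O:6]/[CH:3]=[CH:8]/C1CC1`

Six atoms carry everything that changes here: C1, C4, C2, C8, C3 and O6. In the reactant `C/[CH:2]=[CH:4]/[CH2:1][O:6]/[CH:3]=[CH:8]/C1CC1` five links of that chain are already drawn. O6 is bonded to the methylene carbon C1 on one side and to the vinylic carbon C3 on the other. C4 and C2 share a double bond, and so do C3 and C8. C2 bears a methyl group, C8 a cyclopropyl group. The two ends of the chain, C2 and C8, are unbonded.

What has to happen to reach the product `C[C@@H:2]([CH:4]=[CH2:1])[C@@H:8](C1CC1)[CH:3]=[O:6]`? C8-C2 forms and O6-C1 breaks. C3-O6 rises to a double bond, giving the aldehyde, and C1-C4 rises to a double bond, giving the terminal vinyl group. C8-C3 drops to a single bond, and C4-C2 drops to a single bond. C2 and C8 become stereocentres. At the saddle point the reacting atoms form a ring of six atoms, and its shape is a chair.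

A sceptic asks at once where these structures come from. The saddle point and the minima on both sides were optimised at B3LYP-D3(BJ)/def2-SVP in the gas phase; each further level is a single point on those structures. Before any energy is quoted, the convention must be fixed: barriers are counted from the reactant at its lowest located minimum; unless something else is named they are given in electronic energy, in the gas phase, at B3LYP-D3(BJ)/def2-SVP.

How does the height of this barrier depend on the level named beside it? Which way does each change of level act, and by how much? The shifts come ahead of the barriers themselves.

Keep the same functional and exchange only the basis set: in electronic energy in the gas phase, the change from B3LYP-D3(BJ)/def2-SVP to B3LYP-D3(BJ)/6-31G(d)//B3LYP-D3(BJ)/def2-SVP lowers the barrier, counted from the reactant at its lowest located minimum, by 1.5 kcal/mol.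

Next, keep the basis set of the optimisation and take another functional with the same dispersion term: in electronic energy in the gas phase, the change from B3LYP-D3(BJ)/def2-SVP to PBE0-D3(BJ)/def2-SVP//B3LYP-D3(BJ)/def2-SVP raises the barrier, counted from the reactant at its lowest located minimum, by 3.1 kcal/mol.

Then change both parts of the name: in electronic energy in the gas phase, the change from B3LYP-D3(BJ)/def2-SVP to M06-2X/def2-TZVP//B3LYP-D3(BJ)/def2-SVP raises the barrier, counted from the reactant at its lowest located minimum, by 6.8 kcal/mol.

What, then, are the heights? At the level of the optimisation the calculation finds a barrier of 25.0 kcal/mol in electronic energy above the reactant at its lowest located minimum at B3LYP-D3(BJ)/def2-SVP in the gas phase. With the other basis set the saddle point has a barrier of 23.5 kcal/mol in electronic energy above the reactant at its lowest located minimum at B3LYP-D3(BJ)/6-31G(d)//B3LYP-D3(BJ)/def2-SVP in the gas phase. The third level yields a barrier of 28.1 kcal/mol in electronic energy above the reactant at its lowest located minimum at PBE0-D3(BJ)/def2-SVP//B3LYP-D3(BJ)/def2-SVP in the gas phase. The fourth assigns this chair a barrier of 31.7 kcal/mol in electronic energy above the reactant at its lowest located minimum at M06-2X/def2-TZVP//B3LYP-D3(BJ)/def2-SVP in the gas phase.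

What does the step return once the aldehyde is made? The same four levels are asked in the same sequence. For the level of the optimisation the result is a -14.7 kcal/mol reaction energy in electronic energy between the separate, relaxed molecules of the two sides at B3LYP-D3(BJ)/def2-SVP in the gas phase. The second level has a -15.1 kcal/mol reaction energy in electronic energy between the separate, relaxed molecules of the two sides at B3LYP-D3(BJ)/6-31G(d)//B3LYP-D3(BJ)/def2-SVP in the gas phase. For the third there is a -15.8 kcal/mol reaction energy in electronic energy between the separate, relaxed molecules of the two sides at PBE0-D3(BJ)/def2-SVP//B3LYP-D3(BJ)/def2-SVP in the gas phase. For the fourth, the computed value is a -14.0 kcal/mol reaction energy in electronic energy between the separate, relaxed molecules of the two sides at M06-2X/def2-TZVP//B3LYP-D3(BJ)/def2-SVP in the gas phase.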